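`O=[S@@:3]1[CH2:9][CH:6]=[CH:8][CH2:7][O:1]1>>O=[S:3]=[O:1].[CH2:9]=[CH:6][CH:8]=[CH2:7]` and `C[Si](C)(C)O[C:6]1=[CH:8][CH2:7][O:1][S@@:3](=O)[CH2:9]1>>C[Si](C)(C)O[C:6]([CH:8]=[CH2:7])=[CH2:9].O=[S:3]=[O:1]`.

Taken from left to right as drawn, the one reaction is a retro-hetero-Diels-Alder loss of sulfur dioxide from a sultine to a diene and so is the other.

Both reactions have one molecule on the left-hand side and two on the right-hand side. The left-hand molecule is a six-membered ring of S3, C9, C6, C8, C7 and O1, with a C6-C8 double bond, an O1-S3 single bond and an oxygen atom outside the ring on S3. The right-hand side consists of sulfur dioxide, which holds S3 and O1, and an open diene chain of the four carbon atoms C9, C6, C8 and C7. The ring bonds C9-S3 and C7-O1 break. Three double bonds stand on the right-hand side that the left-hand side lacks: C9-C6, C8-C7 and O1-S3. C6-C8 drops to a single bond. The hydrogen member and the trimethylsiloxy member differ in the group on C6: a hydrogen atom in the hydrogen member, and in the trimethylsiloxy member a trimethylsiloxy group joined through its oxygen atom. On the left-hand side this group stands on a ring carbon of the double bond, next to C9, the carbon bonded to S3. On the right-hand side it stands on an inner carbon of the diene, between C9 and C8. The group therefore sits on an atom whose bonds change.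

Neither the kind of energy nor the medium changes: each number is an electronic reaction energy in the gas phase; a difference of 1.0 kcal/mol or less is too close to call; above that, the lower reaction energy is the more negative or less positive one; the structures of reactants and products were optimised once, at B3LYP-D3(BJ)/def2-SVP, and both levels use them; either member's reaction energy is a difference between the separate, relaxed molecules of the two sides: right-hand side less left-hand side. The hydrogen member has a reaction energy of 14.4 kcal/mol at B3LYP-D3(BJ)/def2-SVP, the trimethylsiloxy member one of 16.2 kcal/mol, so that the hydrogen member lies 1.8 kcal/mol lower. At B3LYP-D3(BJ)/def2-TZVP the reaction energy of the hydrogen member is 4.3 kcal/mol and that of the trimethylsiloxy member 4.6 kcal/mol; neither is named as the lower, since 0.3 kcal/mol is too close to call. The trimethylsiloxy member's reaction energy less the hydrogen member's equals the energy of an exchange on paper, in which the trimethylsiloxy member's reaction runs forwards and the hydrogen member's backwards. Between B3LYP-D3(BJ)/def2-SVP and B3LYP-D3(BJ)/def2-TZVP the shifts in reaction energy are -10.1 kcal/mol for the hydrogen member, -11.6 kcal/mol for the trimethylsiloxy member; that takes the difference from +1.8 kcal/mol to +0.3 kcal/mol: a change of 1.5 kcal/mol. For 240 pairs from 221 reactions of the class, by size, reaction energies shift by 10.9 kcal/mol in the median and differences change by 0.2 kcal/mol; eight in ten differences change by no more than 0.6 kcal/mol; for the 132 pairs that can be ranked at B3LYP-D3(BJ)/def2-SVP, the ranking at B3LYP-D3(BJ)/def2-TZVP is the same in 117, reversed in none and too close to call in 15; that count includes this pair. On a further pair from this class, take the difference as it stands at B3LYP-D3(BJ)/def2-SVP and use that value at B3LYP-D3(BJ)/def2-TZVP: eight pairs out of ten stay within 0.6 kcal/mol; of the 132 ranked pairs the ranking survives in 117; the 0.2 kcal/mol of a difference compares with 10.9 kcal/mol for a reaction energy on its own: at least double; the counts compare one setting with the other and give no verdict on either level. In this pair the difference changes by 1.5 kcal/mol, outside the rule's 0.6 kcal/mol; the ranking that can be given at B3LYP-D3(BJ)/def2-SVP, with the hydrogen member lower, is too close to call at B3LYP-D3(BJ)/def2-TZVP.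

How often such an estimate holds was counted on some computed cases of the class; for further cases it may hold less often.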